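`C/[CH:4]=[CH:2]/[CH2:8][N+:5](C)(C)[O-:9]`

Which groups sit at the reacting atoms? In the reactant, N5 carries a formal positive charge and is bonded to two methyl groups, to O9, which carries a formal negative charge, and to the methylene carbon C8. C8 is joined to C2, and C2 is double-bonded to C4, which bears a methyl group. The step as drawn is `C/[CH:4]=[CH:2]/[CH2:8][N+:5](C)(C)[O-:9]>>C[C@@H:4]([CH:2]=[CH2:8])[O:9][N:5](C)C`.

The step drawn here, read from left to right, is a [2,3]-Meisenheimer rearrangement of an allylic amine oxide.

Which bonds change? C4-O9 forms and C8-N5 breaks. C2-C8 rises to a double bond, and C4-C2 drops to a single bond.

What is the product? It is an uncharged molecule in which O9 links N5 to C4. C4 bears the methyl group and is a stereocentre, drawn as one configuration, and the chain from C4 ends at the methylene carbon C8.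

Nothing was optimised in a solvent model: the gas-phase geometries are kept, and the energy in such a model is computed on them as they are; each barrier stands above the reactant at its lowest located minimum; the level is B3LYP-D3(BJ)/def2-SVP throughout, and the kind of energy is electronic.

From the gas phase to a conductor-like polarizable continuum model of acetonitrile this step's barrier goes from 10.3 kcal/mol to 16.3 kcal/mol, and the shift is +6.0 kcal/mol.

Taking the 45 counted steps of the class together, the median of the shifts is +4.3 kcal/mol, and +2.0 kcal/mol to +5.6 kcal/mol is the span of eight in ten; this step is one of the counted; it lies above that span.

Turning to a further step of this class, the estimate of the barrier in the conductor-like model of acetonitrile is the value in the gas phase plus 4.3 kcal/mol, the margin being 2.3 kcal/mol (so far does the span reach from its median); such a margin leaves the continuum model's own error aside; at 2.3 kcal/mol the margin is over half of the median's 4.3 kcal/mol: the rule says which way the barrier shifts rather than how far.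

This step's barrier by the rule is 10.3 kcal/mol plus 4.3 kcal/mol, which is 14.6 kcal/mol; in the conductor-like model of acetonitrile the calculation finds 16.3 kcal/mol, a distance of 1.7 kcal/mol, inside the margin; the barrier in the gas phase, left as it is, lies 6.0 kcal/mol from the value computed in the conductor-like model of acetonitrile; a step past the span's end nearer the median may still be inside the margin, which goes by the longer side. With the geometries unchanged, a better level, ωB97M-V/def2-TZVP, gives this step a gas-phase barrier of 21.0 kcal/mol.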